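Which bonds have to be made and broken in `O=[S@:8](c1ccc(Cl)cc1)[O:4][CH2:1][CH:2]=[CH2:9]>>O=[S@@:8](c1ccc(Cl)cc1)([CH2:9][CH:2]=[CH2:1])=[O:4]`?

The bond C9-S8 has to be made and the bond C1-O4 has to be broken. The step drawn here, read from left to right, is a [2,3] rearrangement of an allyl sulfinate to an allyl sulfone. On the left stands the sulfinate, an ester of a sulfinic acid: S8 carries a doubly bonded oxygen that has no label, an aryl ring with chlorine para to the sulfur, and a singly bonded O4. O4 is joined to the allyl group. In that group C1 is a methylene carbon, C2 bears one hydrogen, and C9 is a terminal methylene carbon, double-bonded to C2. On the right stands the sulfone: S8 carries two doubly bonded oxygens, one of them O4, and the aryl ring, and its fourth partner is C9. The allyl group is now attached through the opposite end, with C9 as the methylene carbon on sulfur and C1 as the terminal methylene carbon. C2-C1 rises to a double bond, C9-C2 drops to a single bond, and O4-S8 rises to a double bond.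

Each reaction energy is taken between the reactant and the product, each at its lowest located minimum; the geometries come from B3LYP-D3(BJ)/def2-SVP and stay the same at both levels; the comparison is of electronic energies in the gas phase. This step's reaction energy reads 2.4 kcal/mol at B3LYP-D3(BJ)/def2-SVP and -11.7 kcal/mol at B3LYP-D3(BJ)/def2-TZVP; the shift is -14.1 kcal/mol; the two levels give the reaction energy opposite signs. Among the 97 steps counted for this class, the same change of level shifts the reaction energy by -14.5 kcal/mol in the median, by -15.4 kcal/mol to -13.2 kcal/mol in eight of ten; this step is among those counted and lies inside that span. On a further step of the class, take 14.5 kcal/mol off its reaction energy at B3LYP-D3(BJ)/def2-SVP to estimate the one at B3LYP-D3(BJ)/def2-TZVP, with a margin of 1.3 kcal/mol, as far as that span reaches from the median; such a margin covers the move from one level to the other and says nothing of the error left at the second. This step by the rule: 2.4 kcal/mol less 14.5 kcal/mol comes to -12.1 kcal/mol; the calculation at B3LYP-D3(BJ)/def2-TZVP has -11.7 kcal/mol, 0.4 kcal/mol away, inside the margin.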